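In `[CH3:8][OH:4].C[C:9](Cc1ccccn1)=[O:2]>>[CH2:8]=[O:4].C[C@H:9](Cc1ccccn1)[OH:2]` the bonds to make are H8-C9 and H4-O2, the bonds to break H8-C8 and O4-H4. As drawn, from left to right, this step is an uncatalysed transfer of two hydrogens from an alcohol to a carbonyl group. The alcohol is methanol, `[CH3:8][OH:4]`: C8 carries three hydrogens, H8 among them, and its oxygen O4 carries H4. The carbonyl partner is the ketone `C[C:9](=[O:2])Cc1ccccn1`. Its carbonyl carbon C9 is double-bonded to O2 and has two carbon neighbours: a methyl group on one side, and on the other a methylene group joined to a pyridine ring at the ring carbon next to the nitrogen. That ring has six atoms, five carbons and one nitrogen, and none of them carries a label: no ring bond changes as drawn. The ring nitrogen carries no hydrogen, and the methylene group between the ring and C9 keeps both of its hydrogens. No metal, acid or base appears in the equation; the two neutral molecules are all that is drawn. H8 leaves C8 and ends on C9, a hydrogen passing from carbon to carbon. H4 leaves O4 and ends on O2, a hydrogen passing from oxygen to oxygen. C8-O4 rises to a double bond, and C9-O2 drops to a single bond. The products are formaldehyde, `C=O`, and the secondary alcohol `C[C@@H:9]([OH:2])Cc1ccccn1`, in which C9 is a new stereocentre, drawn with one configuration. On geometries from B3LYP-D3(BJ)/def2-SVP throughout: electronic energies in the gas phase, with barriers from the separated molecules. From B3LYP-D3(BJ)/def2-SVP to B3LYP-D3(BJ)/def2-TZVP this step's barrier goes from 22.3 kcal/mol to 28.2 kcal/mol: by +5.9 kcal/mol. Its class, 123 steps computed alike, has a median of +5.5 kcal/mol for that change, with eight of ten from +4.4 kcal/mol to +6.3 kcal/mol: this step lies inside that span. What to allow for on a next step of this class computed alike: 1.1 kcal/mol around the barrier at B3LYP-D3(BJ)/def2-SVP with the class's median added, as in eight of ten or more of these steps. On this step itself 22.3 kcal/mol with the median added gives 27.8 kcal/mol, 0.4 kcal/mol from the 28.2 kcal/mol at B3LYP-D3(BJ)/def2-TZVP: within that allowance; with nothing added the two barriers lie 5.9 kcal/mol apart; this step is one of the 123 steps counted.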